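A: Begin with what the forecaster could see: the drawn structures, the list of bonds that change, the level and the medium. It saw no energy, no length and no bond order from the calculation.

B: And what do the structures say?

A: The reactant is `C=[C:4]([O:5][CH3:8])[N:9](N)N`. A methoxy group and a nitrogen with two amino groups sit on one alkene carbon, C4. The products are `[CH3:8][N:9](N)N` and `C=[C:4]=[O:5]`. The methyl carbon C8 moves from O5 to N9, so C8-N9 forms, C8-O5 breaks and N9-C4 breaks. The reacting atoms C8, O5, C4 and N9 make a ring of four atoms at the transition state.

B: How did the forecaster get from there to a barrier?

A: The forecaster pictured a substitution at methyl in which nucleophile and leaving group are tethered through one carbon. It reasoned that a methyl group would want a linear backside approach, and that the tether would bend the angle at C8 away from linearity. It expected this bent geometry to push the barrier above that of an ordinary substitution. The forecaster thought the two amino groups would help N9 as a nucleophile, and it thought the driving force toward the ketene would not outweigh the geometry.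

B: And the geometry at the saddle point?

A: The forecaster pictured the methyl group about midway between O5 and N9. It guessed that the forming bond to nitrogen would be somewhat the longer of the two, since it thought of nitrogen as the larger atom. The saddle as a whole was expected to be balanced.

B: Then the optimised structure. Where is the methyl carbon with respect to N9?

A: The saddle point has C8-N9 measuring 2.13 Å at the transition state, and the product has C8-N9 measuring 1.46 Å at the product end of the path. The blind forecast of 2.10 Å for C8-N9 at the transition state is 0.03 Å shorter than the calculated value and counts as a hit.

B: What about the bond to oxygen?

A: It starts with C8-O5 measuring 1.42 Å at the reactant end of the path, and the saddle point shows C8-O5 measuring 2.10 Å at the transition state. On that distance, the forecast of 2.00 Å for C8-O5 is 0.10 Å shorter than the calculated value and counts as a hit.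

B: How high is the climb?

A: A convention comes with the energies: unless something else is named, an energy here is an electronic energy at ωB97M-V/def2-TZVP on geometries from B3LYP-D3(BJ)/def2-SVP in the gas phase, and a barrier is counted from the minimum at the reactant end of the path. The search for the saddle point ends in a 61.3 kcal/mol barrier in electronic energy above the minimum at the reactant end of the path at ωB97M-V/def2-TZVP//B3LYP-D3(BJ)/def2-SVP in the gas phase. As to this height, the blind forecast of 55.0 kcal/mol for the barrier in electronic energy above the minimum at the reactant end of the path at ωB97M-V/def2-TZVP//B3LYP-D3(BJ)/def2-SVP in the gas phase lies 6.3 kcal/mol under the calculated value.

B: How far have the bonds come at that point?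

A: A note on the analysis: the charges are IAO charges and the bond orders are of Wiberg's kind, in the IAO basis, at B3LYP-D3(BJ)/def2-SVP. Bond by bond, C8-O5 stands at 61% of its change in bond order at the transition state, C8-N9 stands at 41% of its change in bond order, and N9-C4 stands at 18% of its change in bond order. Over the set, the three forming and breaking bonds have made 40% of their change in bond order on average.

B: Where on the path does that place the saddle point?

A: The blind forecast that the transition state would be central does not hold: the transition state is early.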